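`CCO/[C:1]([C:5](CC)=[O:7])=[C:9](\C)[O:8][C:2](C)=O`

O7-C2 has to form and O8-C2 has to break: that much can be read from `CCO/[C:1]([C:5](CC)=[O:7])=[C:9](\C)[O:8][C:2](C)=O>>CCO/[C:1](=[C:5](\CC)[O:7][C:2](C)=O)[C:9](C)=[O:8]`, and these two are the only connections between atoms made or broken in the step. In `CCO/[C:1]([C:5](=[O:7])CC)=[C:9](\C)[O:8][C:2](C)=O` the acyl carbon C2 is bonded to O8, and O8 stands on C9, which carries the methyl group. O7 is the carbonyl oxygen on C5, which carries the ethyl group, and C1, with its ethoxy group, lies between C5 and C9. In `CCO/[C:1]([C:9](C)=[O:8])=[C:5](\CC)[O:7][C:2](C)=O` C2 is bonded to O7. The drawn structures also ask for four changes of bond order. C1-C5 rises to a double bond and C9-O8 rises to a double bond; O7-C5 drops to a single bond and C1-C9 drops to a single bond.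

The drawing gives no energy. The saddle point and the minima on both sides were optimised at B3LYP-D3(BJ)/def2-SVP in the gas phase, and every other level here is a single point on those geometries. Several things have to be asked. How high is the barrier at the geometry's own level? What do the other levels give? How far does each of them stand from that first number?

Barriers are counted from the reactant at its lowest located minimum; unless something else is named they are given in electronic energy, in the gas phase, at B3LYP-D3(BJ)/def2-SVP. For the passage of C2 from O8 to O7, the calculation arrives at a 14.0 kcal/mol barrier in electronic energy above the reactant at its lowest located minimum at B3LYP-D3(BJ)/def2-SVP in the gas phase. What comes of another basis set on the same structures? A single point yields a 14.7 kcal/mol barrier in electronic energy above the reactant at its lowest located minimum at B3LYP-D3(BJ)/def2-TZVP//B3LYP-D3(BJ)/def2-SVP in the gas phase. And what comes of another functional on the original basis set? That single point yields a 13.6 kcal/mol barrier in electronic energy above the reactant at its lowest located minimum at PBE0-D3(BJ)/def2-SVP//B3LYP-D3(BJ)/def2-SVP in the gas phase.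

Now the two ends of the step. C5 keeps its ethyl group and C9 its methyl group; the place of the acyl group and the bond orders are what differ. How far apart do the two sides lie? Between them stands a 0.1 kcal/mol reaction energy in electronic energy between the separate, relaxed molecules of the two sides at B3LYP-D3(BJ)/def2-SVP in the gas phase. The single point with the other basis set brings a 0.7 kcal/mol reaction energy in electronic energy between the separate, relaxed molecules of the two sides at B3LYP-D3(BJ)/def2-TZVP//B3LYP-D3(BJ)/def2-SVP in the gas phase. The single point with the other functional brings a 0.4 kcal/mol reaction energy in electronic energy between the separate, relaxed molecules of the two sides at PBE0-D3(BJ)/def2-SVP//B3LYP-D3(BJ)/def2-SVP in the gas phase.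

One question remains: what does each single point do to the barrier of the geometry's own level? Take the basis set again. Set against B3LYP-D3(BJ)/def2-SVP, B3LYP-D3(BJ)/def2-TZVP//B3LYP-D3(BJ)/def2-SVP moves the barrier, counted from the reactant at its lowest located minimum, by 0.7 kcal/mol, which counts as about the same, both in electronic energy in the gas phase. And the other functional? Set against B3LYP-D3(BJ)/def2-SVP, PBE0-D3(BJ)/def2-SVP//B3LYP-D3(BJ)/def2-SVP moves the barrier, counted from the reactant at its lowest located minimum, by 0.4 kcal/mol, which counts as about the same, both in electronic energy in the gas phase.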